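`O=C(c1ccc([C:7]#[N+:2][S-:5])cc1)C(F)(F)F.Br[C:4]#[CH:8]`

At the reacting atoms the drawing shows an aryl group on C7, a bromine on C4 and a hydrogen on C8: `O=C(c1ccc([C:7]#[N+:2][S-:5])cc1)C(F)(F)F.Br[C:4]#[CH:8]>>O=C(c1ccc(-[c:7]2[n:2][s:5][cH:8][c:4]2Br)cc1)C(F)(F)F`. As drawn, from left to right, this step is a 1,3-dipolar cycloaddition of a nitrile sulfide to an alkyne. One molecule is the nitrile sulfide, a chain of three atoms in which C7 is joined to N2 and N2 to S5, with a formal positive charge on N2 and a formal negative charge on S5. The aryl group on C7 is a benzene ring that carries, para to C7, a trifluoroacetyl group: a ketone carbonyl whose carbon also bears a trifluoromethyl group. S5 carries nothing beyond its bond to N2. The other molecule is bromoacetylene, whose two carbons are C4 and C8. Two bonds form: C7-C4 joins the nitrile carbon to the bromine-bearing alkyne carbon, and S5-C8 joins the sulfur to the hydrogen-bearing alkyne carbon. The product has a five-membered ring containing one nitrogen, one sulfur and three carbons, and the drawing gives it no formal charges. Within that ring, C7-N2 is drawn as a ring bond where the nitrile sulfide has a triple bond, and C4-C8 is drawn as a ring bond where the alkyne has a triple bond. As its zero a barrier has the separated molecules; every structure stays as optimised in the gas phase; a solvent model changes the energy alone; the barriers told here are electronic energies, all at B3LYP-D3(BJ)/def2-SVP. For this step the calculation gives a barrier of 7.8 kcal/mol in the gas phase and of 8.9 kcal/mol in a conductor-like polarizable continuum model of toluene; that makes a shift of +1.1 kcal/mol. With 413 steps of this class counted, the shifts centre on a median of +1.3 kcal/mol, with eight of ten inside +1.0 kcal/mol to +2.0 kcal/mol; this step is one of the counted; it lies within that span. If a further step of this class is in question, add 1.3 kcal/mol to the value in the gas phase, and the result estimates that step's barrier in the conductor-like model of toluene; the margin that goes with the estimate is 0.7 kcal/mol, the span's greatest distance from the median; that margin is on the change of medium alone; with 0.7 kcal/mol of margin on 1.3 kcal/mol, eight cases of ten share the sign of the shift, while its size runs from +1.0 kcal/mol to +2.0 kcal/mol. On the present step 7.8 kcal/mol plus 1.3 kcal/mol comes out at 9.1 kcal/mol; the calculation in the conductor-like model of toluene gives 8.9 kcal/mol, a distance of 0.2 kcal/mol, inside the margin; the barrier in the gas phase, left as it is, lies 1.1 kcal/mol from the value computed in the conductor-like model of toluene.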